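The 3-chlorophenyl member is drawn as `CC(C)(c1cccc(Cl)c1)[C:4]#[CH:9].C[S:8][OH:2]>>CC(C)(c1cccc(Cl)c1)[C:4](=[CH2:9])[S@@:8](C)=[O:2]`, and the (methoxycarbonyl)methyl member as `COC(=O)CC(C)(C)[C:4]#[CH:9].C[S:8][OH:2]>>COC(=O)CC(C)(C)[C:4](=[CH2:9])[S@@:8](C)=[O:2]`. As drawn, from left to right, either reaction is a syn addition of a sulfenic acid to an alkyne over five centres, giving the vinyl sulfoxide.

What stays the same in both reactions is the sulfenic acid and the reacting end of the alkyne. The sulfenic acid, `C[S:8][OH:2]`, is a small molecule: S8 holds a methyl group and O2, and O2 holds H2. Each alkyne is terminal, with C9 bearing its own hydrogen and joined by a triple bond to C4. C4 is bonded to a quaternary carbon that carries two methyl groups. In both members, C4-S8 forms, C9-H2 forms and O2-H2 breaks. The link C9-C4 is drawn triple on the left and double on the right, and the sulfur-oxygen bond, single in the sulfenic acid, is drawn double in the product.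

The one group that is changed is the fourth substituent of the quaternary carbon. In the 3-chlorophenyl member, `[CH:9]#[C:4]C(C)(C)c1cccc(Cl)c1`, it is a benzene ring with a chlorine atom meta to the point of attachment. In the (methoxycarbonyl)methyl member, `[CH:9]#[C:4]C(C)(C)CC(=O)OC`, it is a methylene group carrying the methoxycarbonyl group. This group stands on no reacting atom but on a neighbour of one: its attachment point lies two bonds from C4 and three from C9. The products are the vinyl sulfoxides `[CH2:9]=[C:4]([S@@:8](C)=[O:2])C(C)(C)c1cccc(Cl)c1` and `[CH2:9]=[C:4]([S@@:8](C)=[O:2])C(C)(C)CC(=O)OC`, in which C4 bears S8 and C9 is a terminal methylene group that includes H2.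

Every barrier below is an electronic energy at B3LYP-D3(BJ)/def2-SVP; two barriers that lie 1.0 kcal/mol or less apart count as too close to call; each structure is the one optimised in the gas phase, with the solvent model added by a single-point calculation; the zero of both barriers is the separated molecules. The 3-chlorophenyl member's barrier stands at 3.2 kcal/mol and the (methoxycarbonyl)methyl member's at 5.0 kcal/mol in the gas phase; between the two lies a gap of 1.8 kcal/mol, the 3-chlorophenyl member being the lower. In a conductor-like polarizable continuum model of acetonitrile, the 3-chlorophenyl member has a barrier of 6.5 kcal/mol and the (methoxycarbonyl)methyl member one of 8.5 kcal/mol; between the two lies a gap of 2.0 kcal/mol, the 3-chlorophenyl member being the lower. The change from the gas phase to the conductor-like model of acetonitrile moves the 3-chlorophenyl member's barrier by +3.3 kcal/mol and the (methoxycarbonyl)methyl member's by +3.5 kcal/mol; the gap, the (methoxycarbonyl)methyl member's barrier less the 3-chlorophenyl member's, goes from +1.8 kcal/mol to +2.0 kcal/mol: a move of 0.2 kcal/mol. Over 212 counted pairs, made of 169 reactions of this class, a single barrier moves by a median of 2.8 kcal/mol, the gap of a pair by a median of 0.3 kcal/mol, signs left aside; eight of ten gaps stay within 0.8 kcal/mol; 99 of the pairs have a gap that is called in the gas phase: in the conductor-like model of acetonitrile the order is kept in 84 of these, turned round in none and too close to call in 15; this pair is one of those counted. For a further pair of this class, the gap in the conductor-like model of acetonitrile is usually found within 0.8 kcal/mol of the gap in the gas phase; a single barrier is another matter: its median move, 2.8 kcal/mol, is at least twice the gap's, 0.3 kcal/mol; how true the continuum model is lies outside these numbers. Worked on this pair: a move of 0.2 kcal/mol, within the allowance of 0.8 kcal/mol; and the order stands: the lower barrier is the 3-chlorophenyl member's in the gas phase and in the conductor-like model of acetonitrile.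

How often such an estimate holds was counted on some computed cases of the class; for further cases it may hold less often.

Outside that comparison, on the same geometries, the more reliable ωB97M-V/def2-TZVP gives gas-phase barriers of 9.5 kcal/mol for the 3-chlorophenyl member and 12.8 kcal/mol for the (methoxycarbonyl)methyl member.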